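The forecaster had the drawn structures, the bonds that change, the level and the medium to go on, and it saw no number from the calculation. The step as drawn is `c1(c(C(=O)/C(=C/N([C:6]([O:2][C:3](C)(C)[CH3:5])=[O:7])c2ccc(cc2)Cl)C(NC)=O)cccc1)Cl>>[OH:7][C:6](N(/C=C(/C(c1c(Cl)cccc1)=O)C(NC)=O)c1ccc(cc1)Cl)=[O:2].C[C:3](=[CH2:5])C`.

In kind, the step is a loss of isobutene from a tert-butyl carbamate.

On the left, C6 carries O7 as a carbonyl oxygen, O2 as the link to the tert-butyl group, and the nitrogen that also bears the chlorophenyl ring and the vinyl chain. C3 is the central carbon of the tert-butyl group, and C5 is one of its methyl carbons, with H5 attached. On the right, the former H5 sits on O7, O2 is a carbonyl oxygen on C6, and C3 and C5 are joined by a double bond in isobutene. Reading across, O7-H5 forms, O2-C3 breaks and C5-H5 breaks. C6-O7 turns into a single bond, C6-O2 becomes double, and C3-C5 rises to a double bond. The amide and the aroyl group on the far vinyl carbon are drawn the same on both sides.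

The forecaster pictured a tight ion pair at the transition state, with a cation-like tert-butyl fragment against a carbamate-like anion. The forecaster expected O2-C3 to stretch well ahead of the proton transfer. The forecaster thought the two acceptors on the far vinyl carbon would draw the nitrogen lone pair away from the carbonyl group. That should make O7 somewhat less basic, which should slightly hurt the removal of the proton. It should also give a better leaving group and help C3 ionise. The forecaster expected these two effects to roughly cancel. The forecaster judged simple tert-butyl esters and carbamates to be the right yardstick for the barrier. The forecaster reasoned that a purely electronic energy would sit above their values because the loss of the carbon-hydrogen stretch would go uncredited. The forecaster expected the proton to be in flight at the transition state but closer to carbon than to oxygen. The forecaster reasoned that the cation-like fragment would be only partly deprotonated there.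

The coordinates and energies were taken from OrbMol v2 (a neural network potential). The potential aims to copy ωB97M-V with def2-TZVPD. Each electronic energy holds a correction from a small network taught on related steps at the potential's target DFT level.

Counting starts at the path's first minimum, with gas-phase electronic energy.

For the height of this step, the calculation comes to a 39.9 kcal/mol barrier. The blind forecast of 39.0 kcal/mol for the barrier lies 0.9 kcal/mol under the calculated value. The energy balance of the step is an energy change of 11.5 kcal/mol, from the first minimum to the last, where the products lie together as one complex. The barrier rests on a single starting conformer.

Now the bonds themselves. For the link to the tert-butyl group, the computation yields O2-C3 measuring 1.47 Å at the reactant end of the path and O2-C3 at 2.28 Å in the transition structure. The bond orders are of Wiberg's kind, computed with GFN2-xTB. Among the bonds that form or break, one finds O2-C3 with a bond order of 0.15 in the transition structure, C5-H5 with a bond order of 0.57 and O7-H5 with a bond order of 0.24. Around C6 and C3 stand C6-O7 with a bond order of 1.40, C6-O2 with a bond order of 1.50 and C3-C5 with a bond order of 1.36.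

At C5, the optimised structures show C5-H5 at 1.09 Å at the start of the path and C5-H5 at 1.23 Å at the saddle point. The guess of 1.28 Å for C5-H5 is 0.05 Å longer than the calculated value.

At O7, the computed structures show O7-H5 at 0.98 Å at the end of the path and O7-H5 at 1.45 Å at the saddle point. The forecast of 1.40 Å for O7-H5 is 0.05 Å shorter than the calculated value. Electronic energies contain no zero-point energy, while a hydrogen moves in this step.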